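What can be read off the drawing before anything is trusted? The step as drawn is `C/[CH:8]=[CH:2]/[CH:9]=[CH:4]/C.CC(=O)[C:1]#[CH:3]>>CC(=O)[C:1]1=[CH:3][C@@H:8](C)[CH:2]=[CH:9][C@H:4]1C`. C8 and C4, the two ends of the diene chain, each bear a methyl group. C1 bears the acetyl group, and its partner C3 bears only a hydrogen. Two new bonds form, C8-C3 and C4-C1, and they close a ring of six atoms. C2-C9 rises to a double bond, while C8-C2 and C9-C4 drop to single bonds. C3-C1 is drawn triple on the left and double on the right.

As drawn, from left to right, this step is a Diels-Alder reaction with an alkyne as the dienophile.

Turning an acyl group about its bond to the alkyne carbon can give more than one saddle point, and only one of them is given here, so its barrier is not shown to be the lowest; in a check of twelve reactions of ester and ketone alkynes (b3lyp-d3bj with def2-svp, three starts each, one group turned) two or three were found, the next about as high as the lowest on ten.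

Two things have to be known: how high the barrier stands and how much energy the step releases. What should one expect from the structures alone? The forecaster reasoned that the methyl groups would help the diene match an electron-poor alkyne. It reasoned that the ketone would pull electron density from the triple bond and bring the barrier below that of an unactivated pair. The forecaster expected a strong release of energy because the alkyne would give up more pi energy than an alkene. It also reasoned that the ketone would stay conjugated with the new double bond.

Before any energy is quoted, one convention has to be fixed: unless the sentence names something else, read every energy as electronic energy at ωB97M-V/def2-TZVP on geometries from B3LYP-D3(BJ)/def2-SVP in the gas phase and every barrier as measured from the separated molecules. How high, then, is the barrier? The calculation gives a 17.1 kcal/mol barrier at ωB97M-V/def2-TZVP//B3LYP-D3(BJ)/def2-SVP in the gas phase, in electronic energy, above the separated molecules. The blind forecast of 19.0 kcal/mol for the barrier in electronic energy above the separated molecules at ωB97M-V/def2-TZVP//B3LYP-D3(BJ)/def2-SVP in the gas phase lies 1.9 kcal/mol over the calculated value and counts as a hit.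

Is that the only number to reckon with? What does the zero-point term do to it? Next comes an 18.5 kcal/mol barrier at ωB97M-V/def2-TZVP//B3LYP-D3(BJ)/def2-SVP in the gas phase, in electronic energy with zero-point energy, above the separated molecules. At B3LYP-D3(BJ)/def2-SVP in the gas phase, electronic energy with zero-point energy in place of electronic energy raises the barrier, counted from the separated molecules, by 1.4 kcal/mol. And enthalpy? Here the calculation arrives at a 17.8 kcal/mol barrier at ωB97M-V/def2-TZVP//B3LYP-D3(BJ)/def2-SVP in the gas phase, in enthalpy, above the separated molecules. At B3LYP-D3(BJ)/def2-SVP in the gas phase, enthalpy in place of electronic energy moves the barrier, counted from the separated molecules, by 0.7 kcal/mol: the two values count as about the same.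

Free energy is the next thing to check, first in the harmonic treatment. That treatment yields a 31.1 kcal/mol barrier at ωB97M-V/def2-TZVP//B3LYP-D3(BJ)/def2-SVP in the gas phase, in free energy (harmonic, 1 atm), above the separated molecules. At B3LYP-D3(BJ)/def2-SVP in the gas phase, free energy (harmonic, 1 atm) in place of electronic energy raises the barrier, counted from the separated molecules, by 14.0 kcal/mol.

Does the handling of soft vibrations matter? The treatment of low modes after Grimme places each vibration's entropy between that of a harmonic oscillator and that of a free rotor, nearer the rotor the softer the vibration, while zero-point energy and enthalpy stay harmonic. Applied to this saddle point, it leads to a 31.7 kcal/mol barrier at ωB97M-V/def2-TZVP//B3LYP-D3(BJ)/def2-SVP in the gas phase, in free energy (low modes after Grimme, 1 atm), above the separated molecules.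

What of the standard state? The harmonic route now ends at a 29.2 kcal/mol barrier at ωB97M-V/def2-TZVP//B3LYP-D3(BJ)/def2-SVP in the gas phase, in free energy (harmonic, 1 M), above the separated molecules. The route after Grimme ends at a 29.8 kcal/mol barrier at ωB97M-V/def2-TZVP//B3LYP-D3(BJ)/def2-SVP in the gas phase, in free energy (low modes after Grimme, 1 M), above the separated molecules.

A sceptic still has to ask about the method, with the geometries left untouched. One set of structures, the saddle point and the minima on both sides as optimised at B3LYP-D3(BJ)/def2-SVP, gives a barrier in electronic energy above the separated molecules in the gas phase of 9.8 kcal/mol at B3LYP-D3(BJ)/def2-SVP, 8.8 kcal/mol at B3LYP-D3(BJ)/6-31G(d), 8.1 kcal/mol at PBE0-D3(BJ)/def2-SVP, 10.3 kcal/mol at PBE0-D3(BJ)/def2-TZVP and 17.1 kcal/mol at ωB97M-V/def2-TZVP. Against the geometry's own method, in electronic energy in the gas phase, the change from B3LYP-D3(BJ)/def2-SVP to PBE0-D3(BJ)/def2-SVP//B3LYP-D3(BJ)/def2-SVP lowers the barrier, counted from the separated molecules, by 1.7 kcal/mol. With the basis set changed as well, in electronic energy in the gas phase, the change from B3LYP-D3(BJ)/def2-SVP to PBE0-D3(BJ)/def2-TZVP//B3LYP-D3(BJ)/def2-SVP moves the barrier, counted from the separated molecules, by 0.5 kcal/mol: the two values count as about the same.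

Where does the step lead? The path ends with a -63.8 kcal/mol reaction energy at ωB97M-V/def2-TZVP//B3LYP-D3(BJ)/def2-SVP in the gas phase, in electronic energy, between the minima at the two ends of the path. The geometry's own method has a -63.2 kcal/mol reaction energy at B3LYP-D3(BJ)/def2-SVP in the gas phase, in electronic energy, between the minima at the two ends of the path. The calculation also reports a -65.1 kcal/mol reaction energy at ωB97M-V/def2-TZVP//B3LYP-D3(BJ)/def2-SVP in the gas phase, in electronic energy, between the separate, relaxed molecules of the two sides. The blind forecast of -50.0 kcal/mol for the reaction energy in electronic energy between the separate, relaxed molecules of the two sides at ωB97M-V/def2-TZVP//B3LYP-D3(BJ)/def2-SVP in the gas phase lies 15.1 kcal/mol over the calculated value.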